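`O=[N+]([O-])/[CH:6]=[CH:3]/[CH:7]=[CH2:5].C/[N:1]=[CH:8]/C1OCCO1`

Both reactions share the diene `O=[N+]([O-])/[CH:6]=[CH:3]/[CH:7]=[CH2:5]`, with its nitro group on C6 and its methylene end at C5, and both use an imine with a methyl group on N1. The step as drawn for the 1,3-dioxolan-2-yl member is `O=[N+]([O-])/[CH:6]=[CH:3]/[CH:7]=[CH2:5].C/[N:1]=[CH:8]/C1OCCO1>>C[N:1]1[C@@H:6]([N+](=O)[O-])[CH:3]=[CH:7][CH2:5][C@@H:8]1C1OCCO1`. C5 bonds to C8 and C6 bonds to N1, so a six-membered ring closes. In that ring C3-C7 rises to a double bond, while C5-C7, C3-C6 and C8-N1 each drop to a single bond.

The two reactions differ in one group, the substituent on C8 of the imine: a 1,3-dioxolan-2-yl group in `C/[N:1]=[CH:8]/C1OCCO1` and a cyclobutyl group in `C/[N:1]=[CH:8]/C1CCC1`. C8 is an atom that gains a bond in the step, the new bond C5-C8, and it stands next to N1, the atom at the other new bond. What does this exchange do to the barrier? Does it touch both new bonds, or one of them? Where on the path does each transition state stand?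

The level is ωB97M-V/def2-TZVP//B3LYP-D3(BJ)/def2-SVP in the gas phase, the energies are given in electronic energy and a barrier is counted from the separated molecules, unless something else is named. In the calculation, from the 1,3-dioxolan-2-yl member to the cyclobutyl member the barrier in electronic energy above the separated molecules at ωB97M-V/def2-TZVP//B3LYP-D3(BJ)/def2-SVP in the gas phase goes up by 3.1 kcal/mol, from 18.5 kcal/mol to 21.6 kcal/mol.

Each transition state is exo, with the reacting atoms forming a ring of six atoms. Attention turns to the bond at the carbon that carries the varied group. How long is C5-C8 at each saddle point? C5-C8 at the transition state of the cyclobutyl member, 2.45 Å, is longer than that bond at the transition state of the 1,3-dioxolan-2-yl member, 2.21 Å. Bond orders are Wiberg bond orders in the IAO basis, at B3LYP-D3(BJ)/def2-SVP. How far has this bond come? The share of its change in bond order that C5-C8 has made at the transition state of the 1,3-dioxolan-2-yl member, 40%, is larger than that at the transition state of the cyclobutyl member, 28%.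

N1 is the neighbour of C8, and C6-N1 is the next bond to examine. How long is it at each saddle point? C6-N1 at the transition state of the 1,3-dioxolan-2-yl member, 2.02 Å, is longer than that bond at the transition state of the cyclobutyl member, 1.86 Å. What share of its change in bond order has this bond made? The share of its change in bond order that C6-N1 has made at the transition state of the 1,3-dioxolan-2-yl member, 41%, is smaller than that at the transition state of the cyclobutyl member, 51%.

Which of the two new bonds has come further within each member? C6-N1 and C5-C8 are about equally far along at the transition state of the 1,3-dioxolan-2-yl member, and at the transition state of the cyclobutyl member, C5-C8 is less advanced than C6-N1. Where does each saddle point stand on the path? The transition state of the 1,3-dioxolan-2-yl member is central, and the transition state of the cyclobutyl member is early.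

Where does the step end? The two products are `CN1[C@@H](C2OCCO2)CC=C[C@@H]1[N+](=O)[O-]` and `CN1[C@@H](C2CCC2)CC=C[C@@H]1[N+](=O)[O-]`, and for this pair the reaction energy in electronic energy between the separate, relaxed molecules of the two sides at ωB97M-V/def2-TZVP//B3LYP-D3(BJ)/def2-SVP in the gas phase for the 1,3-dioxolan-2-yl member, -40.4 kcal/mol, is lower than that for the cyclobutyl member, -37.1 kcal/mol. Barriers also come from the geometry calculation itself, where the barrier in electronic energy above the separated molecules at B3LYP-D3(BJ)/def2-SVP in the gas phase for the 1,3-dioxolan-2-yl member, 9.2 kcal/mol, is lower than that for the cyclobutyl member, 16.3 kcal/mol.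

Does the C6-N1 distance at the transition state go along with the barrier in this pair?

In this pair the lower barrier in electronic energy above the separated molecules at ωB97M-V/def2-TZVP//B3LYP-D3(BJ)/def2-SVP in the gas phase goes with the longer C6-N1 distance at the transition state.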